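`CCO[C@H:1](C)[CH2:9][N+:7](C)(C)[O-:5]>>CCO[C:1](C)=[CH2:9].C[N:7](C)[OH:5]`

`C[C@@H:1](C(F)(F)F)[CH2:9][N+:7](C)(C)[O-:5]>>C[C:1](C(F)(F)F)=[CH2:9].C[N:7](C)[OH:5]`

Read from left to right, both reactions drawn here are of one class: each is a Cope elimination.

The two structures differ at a single position: the group on C1 is an ethoxy group in the ethoxy member, attached through its oxygen, and a trifluoromethyl group in the trifluoromethyl member, attached through its carbon. Each reactant is an amine oxide. C1 carries H1, a methyl group, the varied group and the methylene carbon C9; C9 is bonded to the cationic nitrogen N7, which bears two methyl groups and the anionic oxygen O5. The reacting atoms are the same in both members. H1-O5 forms, H1-C1 breaks and C9-N7 breaks, and C1-C9 rises to a double bond. The varied group thus sits directly on C1, an atom of the reacting set that gives up H1 and enters the new double bond. Each reaction gives two products. The alkene is an enol ether with the ethoxy and methyl groups on C1 in the ethoxy member, and an alkene with the trifluoromethyl and methyl groups on C1 in the trifluoromethyl member; C9 is its methylene end. The second product, common to both members, is dimethylhydroxylamine, with N7 bonded to O5 and O5 bonded to the former H1.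

One set of geometries, from B3LYP-D3(BJ)/def2-SVP, serves both levels; the barriers are given in electronic energy, in the gas phase; at 1.0 kcal/mol or less a gap counts as too close to call; either member's barrier starts from the reactant at its lowest located minimum.

At B3LYP-D3(BJ)/def2-SVP one finds a barrier of 23.7 kcal/mol for the ethoxy member and of 15.8 kcal/mol for the trifluoromethyl member; the trifluoromethyl member's is the lower by 7.9 kcal/mol.

The ethoxy member comes to a barrier of 26.1 kcal/mol at B3LYP-D3(BJ)/def2-TZVP, the trifluoromethyl member to one of 19.2 kcal/mol, a gap of 6.9 kcal/mol with the trifluoromethyl member as the lower.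

The barriers move by +2.4 kcal/mol for the ethoxy member and by +3.4 kcal/mol for the trifluoromethyl member between B3LYP-D3(BJ)/def2-SVP and B3LYP-D3(BJ)/def2-TZVP; taken as the trifluoromethyl member's barrier less the ethoxy member's, the gap is -7.9 kcal/mol at B3LYP-D3(BJ)/def2-SVP and -6.9 kcal/mol at B3LYP-D3(BJ)/def2-TZVP, a move of 1.0 kcal/mol.

Among 65 counted pairs that 82 reactions of the class form, by size, the median move is 2.6 kcal/mol for a barrier and 0.8 kcal/mol for a gap, and eight gaps of ten move by 2.2 kcal/mol or less; where the gap is called at B3LYP-D3(BJ)/def2-SVP, in 57 pairs, the order holds at B3LYP-D3(BJ)/def2-TZVP in 43, turns in none and is too close to call in 14; the class's count takes in this pair too.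

For a further pair of this class, the gap at B3LYP-D3(BJ)/def2-TZVP is estimated as the gap at B3LYP-D3(BJ)/def2-SVP, plus or minus 2.2 kcal/mol in eight cases of ten; a single barrier is another matter: its median move, 2.6 kcal/mol, is at least twice the gap's, 0.8 kcal/mol; these numbers leave aside how near either level comes to the truth.

With 1.0 kcal/mol, the move of this pair's gap lies within the allowance of 2.2 kcal/mol; the pair's order holds: the trifluoromethyl member has the lower barrier at B3LYP-D3(BJ)/def2-SVP and at B3LYP-D3(BJ)/def2-TZVP.

How often such an estimate holds was counted on some computed cases of the class; for further cases it may hold less often.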